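`Fc1c(F)c(F)c([N:7]=[N+:9]=[N-:2])c(F)c1F.C[C:6](CC#N)=[CH2:3]`

Five atoms make up the ring in which the bonds change: N7, N9 and N2 of the azide chain, and C3 and C6 of the alkene. The reaction as drawn is `Fc1c(F)c(F)c([N:7]=[N+:9]=[N-:2])c(F)c1F.C[C:6](CC#N)=[CH2:3]>>C[C@:6]1(CC#N)[N:7](c2c(F)c(F)c(F)c(F)c2F)[N:9]=[N:2][CH2:3]1`. As drawn, from left to right, this step is a 1,3-dipolar cycloaddition of an azide to an alkene. On the left side, the azide chain is attached through N7 to a pentafluorophenyl ring, the central atom N9 carries the formal positive charge and the terminal atom N2 the formal negative charge. The alkene has a methylene end, C3, joined by the double bond to C6, and C6 bears a methyl group and a cyanomethyl group. On the right side, all five atoms stand in one ring, with the pentafluorophenyl ring on N7 and the methyl and cyanomethyl groups on C6. The cyano group and the fluorine atoms stand outside that ring. Two bonds form: N7-C6 joins the nitrogen bearing the aryl ring to the carbon bearing the two substituents, and N2-C3 joins the terminal nitrogen to the methylene end. C6-C3 drops to a single bond, N7-N9 drops to a single bond, and the product is drawn with a double bond between N9 and N2. C6 is a stereocentre in the product, and no formal charges remain as drawn.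

For the energies, the level is B3LYP-D3(BJ)/def2-SVP in the gas phase, the energies are given in electronic energy and a barrier is counted from the complex of the two partners, unless something else is named. For the bonds, by bond order is meant the Wiberg bond order in the IAO basis, by charge the IAO charge. Where on the path does the transition state lie? 43% of the stretch of the path in which the bonds change lies before the transition state. At that place the pairs to look at are N7 with C6 and N2 with C3. 43% into the stretch of the path in which the bonds change, the electronic energy at B3LYP-D3(BJ)/def2-SVP in the gas phase stands at 21.4 kcal/mol above the complex of the two partners; N7-C6 is 2.22 Å long (bond order 0.29), N2-C3 is 2.02 Å long (0.44). How high is the saddle point? The climb comes out as a 21.4 kcal/mol barrier at B3LYP-D3(BJ)/def2-SVP in the gas phase, in electronic energy, above the complex of the two partners, and as a 25.8 kcal/mol barrier at ωB97M-V/def2-TZVP//B3LYP-D3(BJ)/def2-SVP in the gas phase, in electronic energy, above the complex of the two partners. Does the transition state count as early or late? Early or late is judged here by the bond orders: on average the two forming bonds have come 37% of their way at the transition state (early under 40%, late over 60%), which makes it early; the place on the way, in per cent of the stretch, is a second measure. Along the path the bonds change in one stage.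

Then the same two pairs, N7 with C6 and N2 with C3, are looked at again. 75% into the stretch of the path in which the bonds change, the electronic energy at B3LYP-D3(BJ)/def2-SVP in the gas phase stands at 9.6 kcal/mol above the complex of the two partners; N7-C6 is 1.94 Å long (bond order 0.61), N2-C3 is 1.62 Å long (0.87). From the point at 75% of that stretch the energy has 23.7 kcal/mol yet to fall to the minimum at the product end of the path. The step has a -14.1 kcal/mol reaction energy at B3LYP-D3(BJ)/def2-SVP in the gas phase, in electronic energy, between the minima at the two ends of the path.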